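Bonds to make and break in `N#C[C:2]1(C#N)[CH2:8][N:1]1c1ccc(C(F)(F)F)cc1>>N#C[C-:2](C#N)[N+:1](c1ccc(C(F)(F)F)cc1)=[CH2:8]`: C2-C8 breaks and N1-C8 rises to a double bond. The step drawn here, read from left to right, is a ring opening of an aziridine to an azomethine ylide.

Start on the left. The reactant is a three-membered ring of N1, C2 and C8, with nitrogen bonded to both carbons and the two carbons bonded to each other. C2 is the substituted ring carbon: beyond its two ring bonds it bears two cyano groups, both on this one atom, and it carries no hydrogen. C8 is the ring methylene, with two hydrogens and no other substituent. N1 has three bonds, two in the ring and the third to an aryl ring, a phenyl ring with a trifluoromethyl group para to N1. The left side has no formal charges.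

The right side holds the same atoms. C2-C8 is lost, so the three-membered ring is gone and the heavy-atom chain now runs C8, N1, C2. New on this side are the double bond N1-C8, a formal positive charge on N1 and a formal negative charge on C2. C8 is now a methylene end with its two hydrogens. C2 keeps both cyano groups and N1 keeps its aryl ring. The two formal charges cancel, so the net charge is zero on both sides. Each cyano group keeps its carbon-nitrogen triple bond, and the aryl ring and its trifluoromethyl group are drawn identically on both sides.

Barriers from the reactant at its lowest located minimum, in electronic energy, in the gas phase, on geometries optimised at B3LYP-D3(BJ)/def2-SVP. This step's barrier reads 25.0 kcal/mol at B3LYP-D3(BJ)/def2-SVP and 33.2 kcal/mol at ωB97M-V/def2-TZVP, a move by +8.2 kcal/mol. Eight of ten of the 57 steps of its class computed alike show a move between +7.3 kcal/mol and +8.3 kcal/mol, with a median of +8.1 kcal/mol: this step lies inside that span. For a next step of this class computed alike: add the class's median to the barrier at B3LYP-D3(BJ)/def2-SVP and allow for 0.8 kcal/mol: so near the sum came to the barrier at ωB97M-V/def2-TZVP in eight of ten or more of these steps. For this step the sum is 33.1 kcal/mol and the barrier at ωB97M-V/def2-TZVP 33.2 kcal/mol: 0.1 kcal/mol apart, within the allowance.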